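In `COC(=O)[CH:9]=[N+:5]=[N-:3].CN(C)[C:2]#[N:8]>>COC(=O)[C@H:9]1[N:5]=[N:3][N:8]=[C:2]1N(C)C`, two bonds have to be made, C9-C2 and N3-N8, and the bonds to be reduced in order are C9-N5 and C2-N8. As drawn, from left to right, this step is a 1,3-dipolar cycloaddition of a diazo compound to a nitrile.

The diazo compound `COC(=O)[CH:9]=[N+:5]=[N-:3]` is methyl diazoacetate. Its three reacting atoms form the chain C9, N5, N3. C9 carries one hydrogen and the methyl ester group and is joined to N5 by a double bond. N5 bears a formal positive charge and is joined by a double bond to the end atom N3, which bears a formal negative charge. The nitrile `CN(C)[C:2]#[N:8]` is dimethylcyanamide. Its cyano group consists of C2 and N8, joined by a triple bond. C2 also carries the dimethylamino group, and N8 is the end atom of the molecule, with no further substituent.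

C9-C2 closes between the substituted carbon of the diazo compound and the cyano carbon, and N3-N8 closes between the two end nitrogens. No bond breaks as drawn. C9-N5 drops to a single bond, and C2-N8 drops from a triple to a double bond. N5-N3 is drawn as a double bond on both sides of the arrow.

The two new bonds close a ring of five atoms, and the product carries no formal charges. C9 is now a saturated ring carbon with four different neighbours: its hydrogen, the ester group, N5 and C2. It is drawn with one defined configuration. C2, the adjacent ring carbon, bears the dimethylamino group.

The geometries come from B3LYP-D3(BJ)/def2-SVP; the barriers, electronic energies in the gas phase, count from the separated molecules. This step's barrier is 20.7 kcal/mol at B3LYP-D3(BJ)/def2-SVP and 24.5 kcal/mol at B3LYP-D3(BJ)/def2-TZVP: it moves by +3.8 kcal/mol. Over 44 steps of the class, computed alike, that change has a median of +3.0 kcal/mol; its middle eight tenths run from +2.3 kcal/mol to +5.6 kcal/mol: this step lies inside that span. Add the class's median to a barrier at B3LYP-D3(BJ)/def2-SVP: in eight of ten or more of these steps the sum lay within 2.6 kcal/mol of the barrier at B3LYP-D3(BJ)/def2-TZVP; on a next step of the class allow for as much. For this step the sum is 23.7 kcal/mol and the barrier at B3LYP-D3(BJ)/def2-TZVP 24.5 kcal/mol: 0.8 kcal/mol apart, within the allowance; with nothing added the two barriers lie 3.8 kcal/mol apart; this step is one of the 44 steps counted.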